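The ring of atoms in which the bonds change belongs to this reaction: `Fc1cccc([N:7]=[N+:8]=[N-:2])c1.O=[N+]([O-])[C:1]1=[CH:6]CCC1>>O=[N+]([O-])[C@:1]12CCC[C@H:6]1[N:2]=[N:8][N:7]2c1cccc(F)c1`. On the left stand an aryl azide, with N7 attached to the fluorophenyl ring and N2 at the free end of the azide chain, and a cyclopentene whose C1 carries the nitro group and whose C6 carries a hydrogen. On the right, N7 is bonded to C1 and N2 is bonded to C6. Two bonds form, N7-C1 and N2-C6. N7-N8 drops to a single bond, and C1-C6 drops to a single bond. At the saddle point the reacting atoms form a ring of five atoms: C1, C6, N2, N8 and N7. The step drawn here, read from left to right, is a 1,3-dipolar cycloaddition of an azide to an alkene.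

The saddle point and the minima on both sides were optimised at B3LYP-D3(BJ)/def2-SVP, and every further level named here is a single point on those structures. How high does this saddle point stand, and what energy separates the two sides of the step? How far do these numbers differ from level to level? Energies are given in electronic energy at B3LYP-D3(BJ)/def2-SVP in the gas phase and a barrier is counted from the separated molecules, unless something else is named. For the azide and the alkene, the calculation gives a barrier of 8.7 kcal/mol above the separated molecules, in electronic energy at B3LYP-D3(BJ)/def2-SVP in the gas phase. Across the whole step the computed value is a reaction energy that comes to -31.2 kcal/mol between the separate, relaxed molecules of the two sides, in electronic energy at B3LYP-D3(BJ)/def2-SVP in the gas phase.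

The next level shares its functional with the optimisation and has another basis set. Here the saddle point comes out with a barrier of 7.6 kcal/mol above the separated molecules, in electronic energy at B3LYP-D3(BJ)/6-31G(d)//B3LYP-D3(BJ)/def2-SVP in the gas phase. The two sides of the step are separated by a reaction energy that comes to -31.3 kcal/mol between the separate, relaxed molecules of the two sides, in electronic energy at B3LYP-D3(BJ)/6-31G(d)//B3LYP-D3(BJ)/def2-SVP in the gas phase.

Another functional comes next, paired with the basis set of the optimisation. This single point yields a barrier of 12.7 kcal/mol above the separated molecules, in electronic energy at ωB97X-D/def2-SVP//B3LYP-D3(BJ)/def2-SVP in the gas phase. For the overall step it yields a reaction energy that comes to -38.1 kcal/mol between the separate, relaxed molecules of the two sides, in electronic energy at ωB97X-D/def2-SVP//B3LYP-D3(BJ)/def2-SVP in the gas phase. Expressed as a shift, going from B3LYP-D3(BJ)/def2-SVP to ωB97X-D/def2-SVP//B3LYP-D3(BJ)/def2-SVP, in electronic energy in the gas phase, raises the barrier, counted from the separated molecules, by 4.0 kcal/mol.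

A further level pairs that functional with a triple-zeta basis set. The saddle point now has a barrier of 18.0 kcal/mol above the separated molecules, in electronic energy at ωB97X-D/def2-TZVP//B3LYP-D3(BJ)/def2-SVP in the gas phase. The overall step has a reaction energy that comes to -30.2 kcal/mol between the separate, relaxed molecules of the two sides, in electronic energy at ωB97X-D/def2-TZVP//B3LYP-D3(BJ)/def2-SVP in the gas phase. Expressed as a shift, going from B3LYP-D3(BJ)/def2-SVP to ωB97X-D/def2-TZVP//B3LYP-D3(BJ)/def2-SVP, in electronic energy in the gas phase, raises the barrier, counted from the separated molecules, by 9.3 kcal/mol.

The remaining level differs from the optimisation in both functional and basis set. Its single point gives a barrier of 13.5 kcal/mol above the separated molecules, in electronic energy at M06-2X/6-311+G(d,p)//B3LYP-D3(BJ)/def2-SVP in the gas phase. The overall step stands at a reaction energy that comes to -35.0 kcal/mol between the separate, relaxed molecules of the two sides, in electronic energy at M06-2X/6-311+G(d,p)//B3LYP-D3(BJ)/def2-SVP in the gas phase. Expressed as a shift, going from B3LYP-D3(BJ)/def2-SVP to M06-2X/6-311+G(d,p)//B3LYP-D3(BJ)/def2-SVP, in electronic energy in the gas phase, raises the barrier, counted from the separated molecules, by 4.8 kcal/mol.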